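Let's look at a fork today. On the board you have two molecules, `CCC[C:2](=[C:6]=[O:8])[C:7](C)=[O:9]` and `C[C:3]#[CH:4]`. Read them atom by atom with me. In the ketene, C2 carries the propyl group and is bonded to two carbons: C6, the ketene carbon with its O8, and C7, the acyl carbon with its methyl group and its O9. In the alkyne, C3-C4 is the triple bond, and its two ends differ: C3 carries a methyl group and C4 carries a hydrogen.

Each path uses the same two atoms of the ketene, C6 and O9. What differs is which alkyne carbon goes to which of them. On the ketene-carbon path, the substituted carbon goes to the ketene carbon: `CCC[C:2](=[C:6]=[O:8])[C:7](C)=[O:9].C[C:3]#[CH:4]>>CCC[c:2]1[c:6](=[O:8])[c:3](C)[cH:4][o:9][c:7]1C`. Here C6-C3 forms and O9-C4 forms. On the acyl-oxygen path, the substituted carbon goes to the acyl oxygen: `CCC[C:2](=[C:6]=[O:8])[C:7](C)=[O:9].C[C:3]#[CH:4]>>CCC[c:2]1[c:6](=[O:8])[cH:4][c:3](C)[o:9][c:7]1C`. Here C6-C4 forms and O9-C3 forms. Either product, as drawn, has a six-membered ring with one oxygen in it and a carbonyl group outside it. You can see the difference in the drawings: the methyl-bearing ring carbon stands beside C6 in one product and beside O9 in the other.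

One convention for what comes next: by bond order is meant the Wiberg bond order in the IAO basis, at B3LYP-D3(BJ)/def2-SVP. Now you have two open questions. How far have the new bonds come at each transition state? And how high is each barrier?

Start with the ketene-carbon path. The optimised structure has O9-C4 at 2.18 Å and C6-C3 at 2.09 Å at the transition state of the substituted carbon at ketene carbon path. How far along is that? In the calculation, the two forming bonds have made 24% of their change in bond order on average.

Now turn to the acyl-oxygen path and ask the same things. Its optimised structure has O9-C3 at 2.34 Å and C6-C4 at 1.99 Å at the transition state of the substituted carbon at acyl oxygen path. On the same measure, the two forming bonds have made 23% of their change in bond order on average.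

Next come the energies. Unless something else is named, an energy here is an electronic energy at ωB97M-V/def2-TZVP on geometries from B3LYP-D3(BJ)/def2-SVP in the gas phase, and a barrier is counted from the separated molecules. So how high is each barrier? The calculation answers both at once: going from the substituted carbon at ketene carbon path to the substituted carbon at acyl oxygen path lowers the barrier in electronic energy above the separated molecules at ωB97M-V/def2-TZVP//B3LYP-D3(BJ)/def2-SVP in the gas phase by 4.5 kcal/mol, from 27.1 kcal/mol to 22.6 kcal/mol. And the verdict between the two? The substituted carbon at acyl oxygen path is favoured over the substituted carbon at ketene carbon path, of the paths computed.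

Where do the two transition states differ? Look at the balance between the two new bonds in each structure. The synchronicity at the transition state of the substituted carbon at acyl oxygen path, 0.47, is smaller than that at the transition state of the substituted carbon at ketene carbon path, 0.71. Which bond is in front on the acyl-oxygen path? At the transition state of the substituted carbon at acyl oxygen path, O9-C3 is less advanced than C6-C4. And the mean progress of the two bonds? The mean share of their change in bond order that the two forming bonds have made at the transition state of the substituted carbon at ketene carbon path, 24%, and that at the transition state of the substituted carbon at acyl oxygen path, 23%, are about the same. Where do you place the two transition states along their paths? The transition state is early in both paths.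

What about the two products? They are isomers, and they differ only in where the methyl group and the ring hydrogen sit. The reaction energy in electronic energy between the separate, relaxed molecules of the two sides at ωB97M-V/def2-TZVP//B3LYP-D3(BJ)/def2-SVP in the gas phase on the substituted carbon at ketene carbon path, -57.5 kcal/mol, is higher than that on the substituted carbon at acyl oxygen path, -59.6 kcal/mol.

Now set the gap from the verdict beside the same pair of barriers on the geometry's own level, where the barrier in electronic energy above the separated molecules at B3LYP-D3(BJ)/def2-SVP in the gas phase on the substituted carbon at acyl oxygen path, 16.2 kcal/mol, is lower than that on the substituted carbon at ketene carbon path, 20.2 kcal/mol.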